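`[H]/N=[C:7](\N)[C@@H:3](N)[C:4](O)=[O:8]`

C7-O8 forms and C3-C7 breaks in the reaction `[H]/N=[C:7](\N)[C@@H:3](N)[C:4](O)=[O:8]>>[H]/N=[C:7](\N)[O:8]/[C:4](O)=[CH:3]/N`. What is called its class here: steps of two public data sets, computed anew, whose bonds form, break and change in order between the same elements and in the same pattern as this one's. The reactant is an alpha-amino acid with an amidine group on its alpha carbon. C3 is that alpha carbon and, as drawn, a stereocentre: it carries one hydrogen, an amino group, the amidine carbon C7 and the carboxylic acid carbon C4. C7 bears an imino group and an amino group, and its third substituent is C3. C4 bears a hydroxyl group and the carbonyl oxygen O8, and its third substituent is again C3. O8 has no bond to any atom except C4. The reacting atoms thus lie in a chain as drawn, C7 on C3, C3 on C4 and C4 on O8, and the two ends of that chain, C7 and O8, are the atoms that have to be joined. The amidine group passes from carbon to oxygen. The two remaining changes are changes of bond order: C3-C4 rises to a double bond and C4-O8 drops to a single bond. No atom outside these four changes a bond, and every hydrogen stays on the atom that bears it in the reactant. At the saddle point the reacting atoms C3, C4, O8 and C7 form a ring of four atoms. The product is an isomer of the reactant, an isourea: C7 now bears the imino group, the amino group and O8, and O8 links C7 to C4. C4 has its hydroxyl group and a double bond to C3, and C3, with its hydrogen and amino group, is no longer a stereocentre. Counted from the minimum at the reactant end of the path: electronic energies, gas phase, geometries from B3LYP-D3(BJ)/def2-SVP throughout. The barrier of this step: 90.4 kcal/mol at B3LYP/def2-SVP; 91.0 kcal/mol at B3LYP-D3(BJ)/def2-SVP; the move, +0.6 kcal/mol. Over 241 steps of the class, computed alike, that change has a median of +0.3 kcal/mol; its middle eight tenths run from -0.4 kcal/mol to +0.7 kcal/mol: this step lies inside that span. The class's median move, +0.3 kcal/mol, is small: what counts on a next step of this class computed alike is the allowance: the barrier at B3LYP/def2-SVP with the median added came within 0.7 kcal/mol of the barrier at B3LYP-D3(BJ)/def2-SVP in eight of ten or more of these steps. For this step too the sum came within the allowance: 90.7 kcal/mol, 0.3 kcal/mol from its barrier at B3LYP-D3(BJ)/def2-SVP; without the median added the miss is 0.6 kcal/mol; this step is itself among the 241 steps counted.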